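`[CH2:9]=[N+:5]=[N-:7].CCO[C:3](C)=[CH2:2]>>CCO[C@:3]1(C)[CH2:9][N:5]=[N:7][CH2:2]1`

`[CH2:9]=[N+:5]=[N-:7].C[C:3]([N+](=O)[O-])=[CH2:2]>>C[C@@:3]1([N+](=O)[O-])[CH2:9][N:5]=[N:7][CH2:2]1`

Read from left to right, both reactions drawn here are of one class: each is a 1,3-dipolar cycloaddition of a diazo compound to an alkene.

One change separates the two structures: the ethoxy member has an ethoxy group on C3 of the alkene, and the nitro member has a nitro group on that same atom. The rest is shared. The diazo compound in both is diazomethane, with C9 as its methylene end, N5 as the middle nitrogen and N7 as the terminal nitrogen. The alkene has a propene skeleton: C2 is its terminal methylene, and C3 also bears a methyl group. Two bonds form, C9-C3 and N7-C2. No bond breaks as drawn, but C9-N5 drops to a single bond, and so does C3-C2. The changed group stands directly on C3, an atom that gains a bond. Each product is a five-membered ring running C3, C9, N5, N7, C2 and back to C3, with a double bond between N5 and N7. In it, C3 is a ring carbon holding the methyl group and the changed group.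

The geometries come from B3LYP-D3(BJ)/def2-SVP for both levels; gaps of 1.0 kcal/mol or less are left uncalled; the barriers are given in electronic energy, in the gas phase; a barrier means, for both members, the height above the separated molecules. The barriers at B3LYP-D3(BJ)/def2-SVP are 20.3 kcal/mol for the ethoxy member and 9.6 kcal/mol for the nitro member; between the two lies a gap of 10.7 kcal/mol, the nitro member being the lower. At B3LYP-D3(BJ)/def2-TZVP one finds a barrier of 22.8 kcal/mol for the ethoxy member and of 12.2 kcal/mol for the nitro member: the nitro member has the lower barrier, by 10.6 kcal/mol. With the change of level the ethoxy member's barrier moves by +2.5 kcal/mol and the nitro member's by +2.6 kcal/mol: the gap (the nitro member's barrier less the ethoxy member's) goes from -10.7 kcal/mol to -10.6 kcal/mol and so moves by 0.1 kcal/mol. Across 122 counted pairs of 139 reactions in this class, a barrier's move has a median size of 2.4 kcal/mol, a gap's move one of 0.3 kcal/mol, and eight of ten gaps move by no more than 0.6 kcal/mol; 102 of the pairs have a gap that is called at B3LYP-D3(BJ)/def2-SVP: at B3LYP-D3(BJ)/def2-TZVP the order is kept in 99 of these, turned round in none and too close to call in 3; this pair is among those counted. Should a further pair of this class come up, what the gap is at B3LYP-D3(BJ)/def2-SVP serves as the estimate at B3LYP-D3(BJ)/def2-TZVP, and eight of ten stay within 0.6 kcal/mol of that; a barrier by itself moves by 2.4 kcal/mol in the median, at least twice as far as a gap (0.3 kcal/mol); none of these numbers says how accurate either level is. Worked on this pair: a move of 0.1 kcal/mol, within the allowance of 0.6 kcal/mol; and the order stands: the lower barrier is the nitro member's at B3LYP-D3(BJ)/def2-SVP and at B3LYP-D3(BJ)/def2-TZVP.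

How often such an estimate holds was counted on some computed cases of the class; for further cases it may hold less often.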